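Take `C[N:2](C)[CH2:9][C:7](C)(C)[O:1]N>>C[N:2](C)[C:7](C)(C)[CH2:9][O:1]N`: which of the bonds C7-N2, C9-O1, C7-O1 and C9-N2 have to be made, and which have to be broken? The steps classed with this one are steps that start from one molecule, taken from two public data sets and computed anew; they share one pattern of bonds with it: a carbon-nitrogen bond forms, a carbon-oxygen bond forms, a carbon-nitrogen bond breaks and a carbon-oxygen bond breaks. The sorting looks at the changing bonds and at which of them share an atom, at nothing beyond in the molecule; the members hold up to 10 non-hydrogen atoms.

What is the reactant? It is one open-chain molecule whose backbone runs from N2 through C9 and C7 to O1. N2 is a tertiary amine nitrogen that bears two methyl groups and C9. C9 is a methylene carbon. C7 is a quaternary carbon that bears two methyl groups, C9 and O1. O1 links C7 to an amino group, whose nitrogen carries two hydrogens.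

What has to happen at these atoms? The bonds C7-O1 and C9-N2 break. The bonds C7-N2 and C9-O1 form.

What is new in the product? C7 now bears N2 in place of O1, and the methylene carbon C9 now bears O1 in place of N2.

What shape do the reacting atoms take between the two structures? At the saddle point, O1, C7, N2 and C9 form a ring of four atoms.

Both barriers are electronic energies in the gas phase, counted from the minimum at the reactant end of the path, on geometries from B3LYP-D3(BJ)/def2-SVP. From B3LYP-D3(BJ)/def2-SVP to ωB97M-V/def2-TZVP this step's barrier goes from 81.2 kcal/mol to 82.4 kcal/mol: by +1.2 kcal/mol. The 107 steps of its class computed alike show +1.4 kcal/mol in the median for that change, eight of ten between -1.9 kcal/mol and +6.9 kcal/mol: this step lies inside that span. A median move of +1.4 kcal/mol is less than the scatter around it: the allowance counts for more than the median; what carries over to a next step computed alike is the barrier at B3LYP-D3(BJ)/def2-SVP plus the class's median, with an allowance of 5.5 kcal/mol, as an estimate of the barrier at ωB97M-V/def2-TZVP: the sum lay that near in eight of ten or more of the steps counted. With nothing added this step's barriers at B3LYP-D3(BJ)/def2-SVP and at ωB97M-V/def2-TZVP lie 1.2 kcal/mol apart; the sum with the median, 82.6 kcal/mol, is 0.2 kcal/mol off, within the allowance. This step is itself among the 107 steps counted.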